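`C=[C:6]=[O:1].N[C:8]#[CH:9]`

Two bonds have to be made in this step, C9-C6 and C8-O1, and none is broken outright. The reaction is `C=[C:6]=[O:1].N[C:8]#[CH:9]>>C=[C:6]1[O:1][C:8](N)=[CH:9]1`. In `C=[C:6]=[O:1]` the carbon C6 carries the oxygen O1 by a double bond and a terminal methylene group by another. In `N[C:8]#[CH:9]` the carbon C8 bears the amino group and is joined by a triple bond to C9, which bears a hydrogen. In the product `C=[C:6]1[O:1][C:8](N)=[CH:9]1` C9 is attached to C6 and C8 to O1, so a ring closes. As drawn, C6-O1 drops to a single bond, and the triple bond of the second molecule is left as a double bond inside the ring. The methylene group on C6 and the amino group on C8 remain outside the ring and keep their attachments. At the saddle point the reacting atoms C6, O1, C8 and C9 form a ring of four atoms.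

The structures say which bonds change; they say nothing about the height of the climb. How high is the barrier, and how does that number move when the same stationary points are evaluated with other functionals and another basis set? A convention is needed at this point: unless something else is named, an energy here is an electronic energy at B3LYP-D3(BJ)/def2-SVP in the gas phase, and a barrier is counted from the separated molecules. The saddle point and the minima on both sides were optimised at B3LYP-D3(BJ)/def2-SVP, and every other level discussed here is a single point on those structures. For the geometry's own level the calculation gives a barrier of 13.8 kcal/mol in electronic energy above the separated molecules at B3LYP-D3(BJ)/def2-SVP in the gas phase.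

The closest relative by name is the same functional and basis set with the empirical correction term left out. There the calculation gives a barrier of 17.4 kcal/mol in electronic energy above the separated molecules at B3LYP/def2-SVP//B3LYP-D3(BJ)/def2-SVP in the gas phase. Against the reference, going from B3LYP-D3(BJ)/def2-SVP to B3LYP/def2-SVP//B3LYP-D3(BJ)/def2-SVP, in electronic energy in the gas phase, raises the barrier, counted from the separated molecules, by 3.6 kcal/mol.

Next comes a different functional, paired with the triple-zeta basis set. For it the calculation gives a barrier of 19.6 kcal/mol in electronic energy above the separated molecules at M06-2X/def2-TZVP//B3LYP-D3(BJ)/def2-SVP in the gas phase. In the calculation, going from B3LYP-D3(BJ)/def2-SVP to M06-2X/def2-TZVP//B3LYP-D3(BJ)/def2-SVP, in electronic energy in the gas phase, raises the barrier, counted from the separated molecules, by 5.7 kcal/mol.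

The remaining functional uses that same triple-zeta basis set. Here the calculation gives a barrier of 18.1 kcal/mol in electronic energy above the separated molecules at ωB97M-V/def2-TZVP//B3LYP-D3(BJ)/def2-SVP in the gas phase. According to the calculation, going from B3LYP-D3(BJ)/def2-SVP to ωB97M-V/def2-TZVP//B3LYP-D3(BJ)/def2-SVP, in electronic energy in the gas phase, raises the barrier, counted from the separated molecules, by 4.3 kcal/mol.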